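`CO[B:2](OC)[CH2:1]/[CH:9]=[CH:3]/Cl.[CH2:7]=[O:6]`

The reacting atoms form a ring of six atoms, running B2, C1, C9, C3, C7, O6, and the reaction as drawn is `CO[B:2](OC)[CH2:1]/[CH:9]=[CH:3]/Cl.[CH2:7]=[O:6]>>CO[B:2](OC)[O:6][CH2:7][C@H:3](Cl)[CH:9]=[CH2:1]`. As drawn, from left to right, this step is an allylboration of an aldehyde.

Left side, two molecules. One is a boronic ester: B2 carries two methoxy groups and is bonded to C1, the methylene end of a three-carbon chain. C9 and C3 share the double bond of that chain, and C3 carries a chlorine, drawn trans to C1 across the double bond. The other molecule is formaldehyde, with its double bond between C7 and O6. Right side, one molecule: a borate ester, whose carbon chain ends in a vinyl group. Two bonds are new on the product side: C3-C7 forms, joining the formaldehyde carbon to the carbon that holds the chlorine, and B2-O6 forms. One bond is gone: C1-B2 breaks. C9-C1 rises to a double bond, while C3-C9 drops to a single bond and O6-C7 drops to a single bond. In the product, C3 has four different groups on it, the chlorine among them, and the drawing gives that centre one configuration.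

Throughout this class two molecules become one; each reaction energy is the difference between the separate, relaxed molecules of the two sides: what the product side has, less what the reactant side has; geometries, harmonic frequencies and energies are all computed at B3LYP-D3(BJ)/def2-SVP in the gas phase; 298.15 K, every species an ideal gas at 1 atm. This step has an electronic reaction energy of -51.5 kcal/mol; in free energy it stands at -35.3 kcal/mol: a correction of +16.2 kcal/mol. The entropy term alone comes to +12.4 kcal/mol: the product is one molecule where two moved and turned freely, and that motion is now vibration; zero-point energy and thermal enthalpy make up the other +3.8 kcal/mol of the correction. For the 22,021 computed steps of whatever class in which two molecules become one, the largest with 28 non-hydrogen atoms, the median correction is +18.1 kcal/mol, four in five from +16.1 kcal/mol to +19.7 kcal/mol; where no class is known, add 18.1 kcal/mol to the electronic reaction energy and keep a margin of 2.0 kcal/mol. That margin comes from the classes counted, most of them cycloadditions, and does not hold for every class: many steps that join two molecules add only about 15 kcal/mol. Within the class, over 98 counted steps, the correction has its median at +16.9 kcal/mol; +15.9 kcal/mol to +18.5 kcal/mol holds four of five; this step lies inside that range. The class's rule gives a further step's reaction energy in free energy as its electronic reaction energy plus 16.9 kcal/mol, give or take 1.6 kcal/mol (how far that range reaches from its median); both margins are on the correction between the two kinds of energy, neither on the level's own error. On this step, by the count of molecules alone, -51.5 kcal/mol plus 18.1 kcal/mol gives -33.4 kcal/mol, 1.9 kcal/mol from the computed -35.3 kcal/mol: inside the count's margin of 2.0 kcal/mol. The class's rule, worked likewise: -51.5 kcal/mol plus 16.9 kcal/mol gives -34.6 kcal/mol, 0.7 kcal/mol from the computed -35.3 kcal/mol, inside the class's margin of 1.6 kcal/mol; the nearer estimate is the class's.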